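Take the bonds that have to be made and broken in `CC[S@:1](=O)[O:3][CH2:7][C:9]#[C:6]c1ccc(Cl)cc1>>CC[S:1](=O)(=[O:3])[C:6](c1ccc(Cl)cc1)=[C:9]=[CH2:7]`: C6-S1 forms and C7-O3 breaks. As drawn, from left to right, this step is a [2,3] rearrangement of a propargyl sulfinate to an allenyl sulfone. Now walk along the chain on the left with me. S1 carries an ethyl group and a doubly bonded oxygen, and its single bond to O3 leads on to the methylene carbon C7. From C7 you go to C9, and C9 is tied by a triple bond to C6, which holds the chlorophenyl ring. What has become of that chain on the right? O3-S1 rises to a double bond, so S1 now holds two doubly bonded oxygens. C9-C7 rises to a double bond too. C6-C9 is drawn triple on the left and double on the right, and C6 now holds S1 as well as the ring. Count the reacting atoms: S1, O3, C7, C9 and C6 make a ring of five atoms at the transition state.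

So how high is the saddle point between these two structures? And when somebody quotes the barrier, how many different numbers can stand behind that one word? Which choices move it, and by how much? Settle the terms before you touch any of this: energies are given in electronic energy at ωB97M-V/def2-TZVP//B3LYP-D3(BJ)/def2-SVP in the gas phase and a barrier is counted from the reactant at its lowest located minimum, unless something else is named. In those terms, the calculation gives the step a barrier that comes to 28.0 kcal/mol above the reactant at its lowest located minimum, in electronic energy at ωB97M-V/def2-TZVP//B3LYP-D3(BJ)/def2-SVP in the gas phase.

Now hold the geometries fixed and vary only the level. What do you get? On the geometries optimised at B3LYP-D3(BJ)/def2-SVP, the saddle point's and those of the minima on both sides, the barrier in electronic energy above the reactant at its lowest located minimum in the gas phase comes to 33.7 kcal/mol at B3LYP-D3(BJ)/def2-SVP, 34.7 kcal/mol at B3LYP/6-31G(d), 31.1 kcal/mol at B3LYP-D3(BJ)/6-31G(d), 32.0 kcal/mol at M06-2X/def2-TZVP and 28.0 kcal/mol at ωB97M-V/def2-TZVP. Take the level of the geometries as your reference and go through the others one at a time. Begin with the next value in that row. Set against B3LYP-D3(BJ)/def2-SVP, B3LYP/6-31G(d)//B3LYP-D3(BJ)/def2-SVP moves the barrier, counted from the reactant at its lowest located minimum, by 1.0 kcal/mol: the two values count as about the same; both barriers are in electronic energy in the gas phase. What of the one after it? Set against B3LYP-D3(BJ)/def2-SVP, B3LYP-D3(BJ)/6-31G(d)//B3LYP-D3(BJ)/def2-SVP lowers the barrier, counted from the reactant at its lowest located minimum, by 2.6 kcal/mol; both barriers are in electronic energy in the gas phase. And the one after that? Set against B3LYP-D3(BJ)/def2-SVP, M06-2X/def2-TZVP//B3LYP-D3(BJ)/def2-SVP lowers the barrier, counted from the reactant at its lowest located minimum, by 1.7 kcal/mol; both barriers are in electronic energy in the gas phase.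

What about the surroundings of the molecule? Take one solvent to begin with: at B3LYP-D3(BJ)/def2-SVP, in electronic energy, a conductor-like polarizable continuum model of acetonitrile in place of the gas phase lowers the barrier, counted from the reactant at its lowest located minimum, by 2.0 kcal/mol; at B3LYP-D3(BJ)/def2-SVP, in electronic energy, the SMD (solvation model based on density) continuum model of acetonitrile in place of the gas phase lowers the barrier, counted from the reactant at its lowest located minimum, by 2.6 kcal/mol. Then take the second solvent: at B3LYP-D3(BJ)/def2-SVP, in electronic energy, a conductor-like polarizable continuum model of toluene in place of the gas phase lowers the barrier, counted from the reactant at its lowest located minimum, by 1.1 kcal/mol; at B3LYP-D3(BJ)/def2-SVP, in electronic energy, the SMD (solvation model based on density) continuum model of toluene in place of the gas phase moves the barrier, counted from the reactant at its lowest located minimum, by 0.7 kcal/mol: the two values count as about the same.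

Where does the step lead, then? The path shows a reaction energy that comes to 1.3 kcal/mol between the minima at the two ends of the path, in electronic energy at B3LYP-D3(BJ)/def2-SVP in the gas phase. The step has a reaction energy that comes to -12.0 kcal/mol between the minima at the two ends of the path, in electronic energy at ωB97M-V/def2-TZVP//B3LYP-D3(BJ)/def2-SVP in the gas phase.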